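Which bonds have to be made and which broken in `CC/[C:9]([CH:6]=[CH2:7])=[CH:1]/[C:3](C)=[C:2]=O>>CC[C:9]1=[CH:6][CH2:7][C:2](=O)[C:3](C)=[CH:1]1`?

As drawn, from left to right, this step is a six-electron ring closure of a dienylketene to a cyclohexa-2,4-dienone.

What is new in the skeleton? One bond is made, C2-C7. It joins the central carbon of the ketene, C2, to the methylene end of the vinyl group, C7. Nothing in the drawing comes apart: the carbon chain stays whole, and C2-C7 closes it to a ring.

What does the reactant look like along that chain? Six carbons stand in the sequence C2, C3, C1, C9, C6, C7. Three double bonds run along it as drawn: C2-C3, which belongs to the ketene, then C1-C9, then C6-C7. The oxygen sits on C2.

What becomes of these double bonds? C2-C3 drops to a single bond. C1-C9 drops to a single bond. C6-C7 drops to a single bond. Between them, C3-C1 rises to a double bond and C9-C6 rises to a double bond. Read along the chain, the drawn double bonds thus move over by one position.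

What does the step carry at these atoms? C3, right next to the ketene carbon C2, bears a methyl group. C9 bears an ethyl group as well as the vinyl group. C1 and C6 each carry one hydrogen, and C7 carries two. As drawn, the vinyl group on C9 stands on the same side of the C1-C9 double bond as C3, and the ethyl group stands on the opposite side.

What does the product look like? It is a cyclohexadienone, with a ring of six carbons. C2 is now a ketone carbonyl carbon, bonded to C3 and to C7. C7 is a ring methylene group between C2 and C6. The methyl group stays on C3 and the ethyl group stays on C9, and C1, with its one hydrogen, stands between these two substituted carbons.

At B3LYP-D3(BJ)/def2-SVP in the gas phase: electronic energies, counted from the minimum at the reactant end of the path; a bond's progress is the share made of its change in Wiberg bond order between the path's two ends. The step has a barrier of 6.5 kcal/mol and a reaction energy of -34.9 kcal/mol. The saddle point has C2-C7 at 2.23 Å (bond order 0.27). 26%: so far the forming bond has come at the saddle point; over 176 steps of the class, computed alike, the median is 26%, and the middle eight tenths run from 24% to 29%: this step lies inside that span. Cut in two at their median reaction energy, -29.4 kcal/mol, these steps part so: the more downhill half has its saddle points at a median of 25%, the other half at 28%: in this class the bonds have come less far at the saddle points of the more downhill steps; this step is of the more downhill half. Over 167 classes computed alike the classes' saddle points lie at a median of 26% in the most downhill third of the classes, by their median reaction energies (-107.9 kcal/mol to -35.0 kcal/mol), of 39% in the middle third and of 51% in the third at the uphill end (-7.8 kcal/mol to +38.4 kcal/mol); this step's class, at -29.4 kcal/mol, stands in the middle third; for related steps textbooks know this direction, the more downhill the earlier the saddle point, as the Hammond postulate. Eight of ten or more of the steps of this step's class keep within 3 points of its median; allow for as much on a next step of the class; less far the more downhill that next step is.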